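Let us begin with what we can read off the board. Here is the cyclopropyl member as drawn: `C1CO[B:3]([CH3:8])O1.C1CC1[C:5](=[O:9])[OH:7]>>[CH4:8].C1CO[B:3]([O:9][C:5](C2CC2)=[O:7])O1`. We see boron B3 carrying the methyl carbon C8 and two oxygens of a five-membered ring. On the acid, C5 bears the carbonyl oxygen O9 and the hydroxyl oxygen O7, and O7 carries H7. The cyclopropyl ring sits on C5. For the second member we keep the boron partner `[CH3:8][B:3]1OCCO1` and swap the acid for `[O:9]=[C:5]([OH:7])C1OCCO1`, with a 1,3-dioxolan-2-yl group on C5. The changed group therefore stands next to the reacting atoms, on the carbon that joins O9 and O7. In both drawings B3-O9 and C8-H7 form, B3-C8 and H7-O7 break, and methane leaves. The reacting atoms B3, O9, C5, O7, H7 and C8 form a ring of six atoms at the transition state.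

The forecaster reasoned that the group on C5 would change both the acidity of H7 and the basicity of O9 toward boron. It expected the 1,3-dioxolan-2-yl group to withdraw electrons, to make the acid stronger and to weaken O9 slightly as a donor. The cyclopropyl group should do the opposite. The forecaster judged proton delivery to the methyl carbon to be the demanding part. It concluded that acidity should outweigh the donor strength of O9. The forecaster expected the 1,3-dioxolan-2-yl member to have the lower barrier, and it guessed a size for the gap.

The setting, unless another is named: electronic energy, ωB97M-V/def2-TZVP//B3LYP-D3(BJ)/def2-SVP, the gas phase, with a barrier measured from the separated molecules. The blind forecast that the 1,3-dioxolan-2-yl member would have the lower barrier does not hold: the barrier in electronic energy above the separated molecules at ωB97M-V/def2-TZVP//B3LYP-D3(BJ)/def2-SVP in the gas phase for the cyclopropyl member, 25.2 kcal/mol, is lower than that for the 1,3-dioxolan-2-yl member, 26.4 kcal/mol. Putting the two members side by side, the barrier in electronic energy above the separated molecules at ωB97M-V/def2-TZVP//B3LYP-D3(BJ)/def2-SVP in the gas phase of the 1,3-dioxolan-2-yl member lies 1.2 kcal/mol above that of the cyclopropyl member. Then the size: the blind forecast of 1.5 kcal/mol for the gap by which the 1,3-dioxolan-2-yl member would lie below the other, both barriers taken in electronic energy above the separated molecules at ωB97M-V/def2-TZVP//B3LYP-D3(BJ)/def2-SVP in the gas phase, came out 2.7 kcal/mol too large.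

Now we look at the two transition states, one bond at a time. The bond orders are of Wiberg's kind, in the IAO basis and the charges are IAO charges, at B3LYP-D3(BJ)/def2-SVP. The group sits on C5, and O9 is bonded to C5. Our next question concerns B3-O9, set against each of the other three bonds. At the transition state of the cyclopropyl member, B3-O9 is further along than C8-H7, and at the transition state of the cyclopropyl member, B3-C8 is less advanced than B3-O9. At the transition state of the cyclopropyl member, H7-O7 is less advanced than B3-O9. We turn to the 1,3-dioxolan-2-yl member and ask the same thing. At the transition state of the 1,3-dioxolan-2-yl member, C8-H7 is less advanced than B3-O9, and at the transition state of the 1,3-dioxolan-2-yl member, B3-C8 is less advanced than B3-O9. B3-O9 is further along than H7-O7 at the transition state of the 1,3-dioxolan-2-yl member.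

What about the two bonds at the methyl carbon? At the transition state of the cyclopropyl member, B3-C8 and C8-H7 are about equally far along, and B3-C8 and C8-H7 are about equally far along at the transition state of the 1,3-dioxolan-2-yl member. For lengths and charges at the reacting atoms, the two members are about the same in the B3-O9 distance, the C8-H7 distance, the B3-C8 distance, the H7-O7 distance, the charge on B3, the charge on C8, the charge on H7, the charge on O7 and the charge on O9, all at the transition state. Where on the path do these saddle points stand? The transition state is central in both members. And where does the step end? The reaction energy in electronic energy between the separate, relaxed molecules of the two sides at ωB97M-V/def2-TZVP//B3LYP-D3(BJ)/def2-SVP in the gas phase for the cyclopropyl member, -18.5 kcal/mol, and that for the 1,3-dioxolan-2-yl member, -18.8 kcal/mol, are about the same. Finally, we write the two barriers up once again: the barrier in electronic energy above the separated molecules at B3LYP-D3(BJ)/def2-SVP in the gas phase for the cyclopropyl member, 21.0 kcal/mol, is lower than that for the 1,3-dioxolan-2-yl member, 22.5 kcal/mol.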